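How high is the barrier of the step below, and how does that number depend on the kind of energy and the level of theory?

The reactant `[O:3]=[C:6]1[CH:4]=[C:7](C2CCCC2)[O:5][C:10]1=[O:9]` holds a five-membered ring. C10 bears the carbonyl oxygen O9 and is bonded to the ring oxygen O5 and to C6. C6 bears the carbonyl oxygen O3 and is bonded to C4, which carries one hydrogen. C7 carries the cyclopentyl group and is bonded to O5 and C4.

The step as drawn is `C1CCC([C:7]2=[CH:4][C:6](=[O:3])[C:10](=[O:9])[O:5]2)C1>>C1CCC([C:7]([CH:4]=[C:6]=[O:3])=[O:5])C1.[C-:10]#[O+:9]`. O5-C10 breaks and C10-C6 breaks. C10 leaves with O9 as `[C-]#[O+]`, and `[O:3]=[C:6]=[CH:4][C:7](=[O:5])C1CCCC1` remains. O5-C7 rises to a double bond, C6-C4 rises to a double bond, C10-O9 rises to a triple bond, and C4-C7 drops to a single bond.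

As drawn, from left to right, this step is a loss of carbon monoxide from a furan-2,3-dione to an alpha-oxoketene.

The forecaster reasoned that the two bonds should break in concert at some cost. It thought that a cyclic flow of electrons should offset that cost through pericyclic stabilisation. It judged that the acyl and ester character of C10 should leave the departing fragment already preformed. The forecaster argued that losing a small, very stable molecule should relieve a repulsive dicarbonyl arrangement. It argued that trading two sigma bonds for new pi bonds should still leave the electronic energy slightly uphill.

For the numbers, unless something else is named, an energy here is an electronic energy at ωB97M-V/def2-TZVP on geometries from B3LYP-D3(BJ)/def2-SVP in the gas phase, and a barrier is counted from the reactant at its lowest located minimum. The step has a 28.3 kcal/mol barrier in electronic energy above the reactant at its lowest located minimum at ωB97M-V/def2-TZVP//B3LYP-D3(BJ)/def2-SVP in the gas phase. The blind forecast of 33.0 kcal/mol for the barrier in electronic energy above the reactant at its lowest located minimum at ωB97M-V/def2-TZVP//B3LYP-D3(BJ)/def2-SVP in the gas phase came out 4.7 kcal/mol too high.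

Now the kind of energy. The first correction is the zero-point energy, which gives a 25.6 kcal/mol barrier in electronic energy with zero-point energy above the reactant at its lowest located minimum at ωB97M-V/def2-TZVP//B3LYP-D3(BJ)/def2-SVP in the gas phase. Enthalpy comes next, with a 26.2 kcal/mol barrier in enthalpy above the reactant at its lowest located minimum at ωB97M-V/def2-TZVP//B3LYP-D3(BJ)/def2-SVP in the gas phase. The free energy brings a 24.4 kcal/mol barrier in free energy (harmonic, 1 atm) above the reactant at its lowest located minimum at ωB97M-V/def2-TZVP//B3LYP-D3(BJ)/def2-SVP in the gas phase. Treating the low modes separately gives a 24.7 kcal/mol barrier in free energy (low modes after Grimme, 1 atm) above the reactant at its lowest located minimum at ωB97M-V/def2-TZVP//B3LYP-D3(BJ)/def2-SVP in the gas phase.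

The standard state of a free energy for dissolved species is the reference concentration at which each species is counted. Changing the standard state of the harmonic value gives a 24.4 kcal/mol barrier in free energy (harmonic, 1 M) above the reactant at its lowest located minimum at ωB97M-V/def2-TZVP//B3LYP-D3(BJ)/def2-SVP in the gas phase. The same change with the low modes treated separately gives a 24.7 kcal/mol barrier in free energy (low modes after Grimme, 1 M) above the reactant at its lowest located minimum at ωB97M-V/def2-TZVP//B3LYP-D3(BJ)/def2-SVP in the gas phase.

Now the level of theory. With the saddle point and the minima on both sides kept as optimised at B3LYP-D3(BJ)/def2-SVP, the barrier in electronic energy above the reactant at its lowest located minimum in the gas phase comes to 28.0 kcal/mol at B3LYP-D3(BJ)/def2-SVP, 28.4 kcal/mol at M06-2X/6-311+G(d,p), 31.0 kcal/mol at M06-2X/6-31G(d), 34.4 kcal/mol at PBE0-D3(BJ)/def2-SVP and 28.3 kcal/mol at ωB97M-V/def2-TZVP. Set against B3LYP-D3(BJ)/def2-SVP, M06-2X/6-311+G(d,p)//B3LYP-D3(BJ)/def2-SVP moves the barrier, counted from the reactant at its lowest located minimum, by 0.4 kcal/mol, which counts as about the same, both in electronic energy in the gas phase. Next, set against B3LYP-D3(BJ)/def2-SVP, M06-2X/6-31G(d)//B3LYP-D3(BJ)/def2-SVP raises the barrier, counted from the reactant at its lowest located minimum, by 3.0 kcal/mol, both in electronic energy in the gas phase. Finally, set against B3LYP-D3(BJ)/def2-SVP, PBE0-D3(BJ)/def2-SVP//B3LYP-D3(BJ)/def2-SVP raises the barrier, counted from the reactant at its lowest located minimum, by 6.4 kcal/mol, both in electronic energy in the gas phase.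

What remains is where the step leads. The path closes with a 12.6 kcal/mol reaction energy in electronic energy between the minima at the two ends of the path at ωB97M-V/def2-TZVP//B3LYP-D3(BJ)/def2-SVP in the gas phase. The same path also shows an 18.5 kcal/mol reaction energy in electronic energy between the minima at the two ends of the path at B3LYP-D3(BJ)/def2-SVP in the gas phase. The two sides come to a 14.1 kcal/mol reaction energy in electronic energy between the separate, relaxed molecules of the two sides at ωB97M-V/def2-TZVP//B3LYP-D3(BJ)/def2-SVP in the gas phase. The blind forecast of 8.0 kcal/mol for the reaction energy in electronic energy between the separate, relaxed molecules of the two sides at ωB97M-V/def2-TZVP//B3LYP-D3(BJ)/def2-SVP in the gas phase came out 6.1 kcal/mol too low.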